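Let us begin with what the forecaster could see: the two structures, the bonds that change, the level, the medium and the question asked. What it could not see was any number from the calculation, so it had no barrier, no distance and no bond order to lean on. We stand on the same ground for a moment and draw the step on the board: `C[CH:2]=[N+:1]=[N-:6].C[C:7](Oc1ccccc1)=[CH2:8]>>C[C@H:2]1[N:1]=[N:6][C@:7](C)(Oc2ccccc2)[CH2:8]1`.

The step drawn here, read from left to right, is a 1,3-dipolar cycloaddition of a diazo compound to an alkene. Partner A is `C[CH:2]=[N+:1]=[N-:6]`, which bears N1, C2 and N6, and partner B is `[CH2:8]=[C:7](C)Oc1ccccc1`, which bears C7 and C8.

Let us read the drawing slowly. C2 carries a methyl group and one hydrogen. N1 stands between C2 and N6, with the formal positive charge on N1 and the formal negative charge on N6. C7 carries a methyl group and the phenoxy group, and C8 is a methylene end. Two bonds form, C2-C8 and N6-C7, and a ring of five atoms closes through C2, N1, N6, C7 and C8. C2-N1 and C8-C7 each drop to a single bond.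

Now the reasoning from the structures alone. The forecaster reasoned that C2 would hold the highest occupied orbital of the dipole. It thought that C8 would be the nucleophilic and exposed end of the alkene. The forecaster concluded that this pairing should be the easiest, and that C2-C8 should be the more advanced of the two forming bonds. The forecaster argued that the methyl and phenoxy groups on C7 would delay N6-C7. It expected a markedly uneven saddle point, with N6-C7 the longer of the two.

For the height of the climb, the forecaster judged that a diazo carbon with a methyl group would be a fairly reactive dipole. It expected the electron-rich alkene to widen the controlling orbital gap and the two groups on C7 to add cost. It also expected the start from the complex of the two partners to add to the climb. Finally, the forecaster pictured both forming bonds still long and the ring still open, with the shorter bond already developed. It concluded that the transition state would be central.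

Now we turn to the calculation, and we take the form of the path to begin with. Along the path the bonds change in one stage.

Next we look at the geometry. The optimised saddle point has a C2-C8 distance of 2.22 Å at the transition state. The forecast of 2.20 Å for C2-C8 proved 0.02 Å too short, which counts as a hit. Moving across the ring to the other new bond, we read an N6-C7 distance of 2.31 Å. The forecast of 2.50 Å for N6-C7 proved 0.19 Å too long. For scale, we write beside these a C2-C8 distance of 1.53 Å at the product end of the path and an N6-C7 distance of 1.52 Å.

Distances alone leave open how far the electrons have moved, so we need one convention on the board: bond orders are Wiberg bond orders in the IAO basis and charges are IAO charges, at B3LYP-D3(BJ)/def2-SVP. The bond order of C2-C8 at the transition state, 0.35, is larger than that of N6-C7, 0.26. On the bonds already present in the partners, we find a C2-N1 bond order of 1.28 at the transition state, a C8-C7 bond order of 1.56 and an N1-N6 bond order of 2.27. Let us put the new bonds on a common scale: C2-C8 has made 36% of its change in bond order, and N6-C7 has made 28% of its change in bond order. The two forming bonds have made 32% of their change in bond order on average. Turning to the look of the saddle point as a whole, the blind forecast that the transition state would be central does not hold: the transition state is early.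

Charge also moves between the two molecules on the way there: partner A has given up 0.10 e of charge at the transition state, and partner B has taken up 0.10 e of charge at the transition state.

That leaves the energies, and we fix their convention now: the level is ωB97M-V/def2-TZVP//B3LYP-D3(BJ)/def2-SVP in the gas phase, the energies are given in enthalpy and a barrier is counted from the complex of the two partners, unless something else is named. For the step from end to end, the calculation gives a reaction energy of -33.2 kcal/mol in enthalpy between the minima at the two ends of the path at ωB97M-V/def2-TZVP//B3LYP-D3(BJ)/def2-SVP in the gas phase. The climb to the saddle point comes out as a 20.0 kcal/mol barrier in enthalpy above the complex of the two partners at ωB97M-V/def2-TZVP//B3LYP-D3(BJ)/def2-SVP in the gas phase. The blind forecast of 17.0 kcal/mol for the barrier in enthalpy above the complex of the two partners at ωB97M-V/def2-TZVP//B3LYP-D3(BJ)/def2-SVP in the gas phase proved 3.0 kcal/mol too low.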